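The molecules `c1ccc([C:4]#[N+:3][S-:7])cc1` and `c1cc([CH:2]=[CH2:5])cs1` can combine in two ways, and the two products differ in where the thiophene ring ends up. In `[S-:7][N+:3]#[C:4]c1ccccc1` a phenyl ring stands on C4, N3 carries a formal positive charge and S7 a formal negative charge, and the chain C4, N3, S7 offers two terminal atoms. In `[CH2:5]=[CH:2]c1ccsc1` the thiophene ring stands on C2 of a vinyl group, and C5 is its unsubstituted methylene end. Each terminal atom of the chain must bond to one vinyl carbon. The product in either case holds a five-membered ring of one sulfur, one nitrogen and three carbons. What differs is which vinyl carbon meets which terminal atom.

The substituted carbon at sulfur path is `c1ccc([C:4]#[N+:3][S-:7])cc1.c1cc([CH:2]=[CH2:5])cs1>>c1ccc([C:4]2=[N:3][S:7][C@H:2](c3ccsc3)[CH2:5]2)cc1`. Here C4-C5 forms and S7-C2 forms, and the carbon bearing the thiophene ring is bonded to sulfur in the product. The substituted carbon at carbon path is `c1ccc([C:4]#[N+:3][S-:7])cc1.c1cc([CH:2]=[CH2:5])cs1>>c1ccc([C:4]2=[N:3][S:7][CH2:5][C@H:2]2c2ccsc2)cc1`. Here C4-C2 forms and S7-C5 forms, and the carbon bearing the thiophene ring is bonded to C4 in the product, with the methylene carbon bonded to sulfur. In both products the link between C4 and N3 is drawn as a double bond and the link between C2 and C5 as a single bond.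

Three questions stand open. How far have the new bonds come at each transition state? How high does each barrier stand above the separated molecules? Where does charge sit on the reacting atoms at each transition state?

By bond order is meant the Wiberg bond order in the IAO basis, by charge the IAO charge, at B3LYP-D3(BJ)/def2-SVP. For the route that joins S7 to C2, C4-C5 stands at 29% of its change in bond order at the transition state of the substituted carbon at sulfur path, and S7-C2 stands at 21% of its change in bond order. For the route that joins S7 to C5, C4-C2 stands at 30% of its change in bond order at the transition state of the substituted carbon at carbon path, and S7-C5 stands at 37% of its change in bond order. The transition state is early in both paths.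

With the bond changes laid out, the energies come next. The level is ωB97M-V/def2-TZVP//B3LYP-D3(BJ)/def2-SVP in the gas phase, the energies are given in electronic energy and a barrier is counted from the separated molecules, unless something else is named. In the calculation, from the substituted carbon at sulfur path to the substituted carbon at carbon path the barrier in electronic energy above the separated molecules at ωB97M-V/def2-TZVP//B3LYP-D3(BJ)/def2-SVP in the gas phase goes down by 2.3 kcal/mol, from 8.9 kcal/mol to 6.6 kcal/mol. The substituted carbon at carbon path is favoured over the substituted carbon at sulfur path, of the paths computed.

Sulfur comes next among the reacting atoms: the charge on S7 at the transition state of the substituted carbon at carbon path, 0.05 e, is more positive than that at the transition state of the substituted carbon at sulfur path, 0.02 e. The transition state joining S7 to C2 carries 0.10 e on C4 at the transition state of the substituted carbon at sulfur path, -0.31 e on C5 and -0.11 e on C2. The transition state joining S7 to C5 carries 0.12 e on C4 at the transition state of the substituted carbon at carbon path, -0.17 e on C2 and -0.28 e on C5.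

Do the two products differ in energy? As computed, the reaction energy in electronic energy between the separate, relaxed molecules of the two sides at ωB97M-V/def2-TZVP//B3LYP-D3(BJ)/def2-SVP in the gas phase on the substituted carbon at sulfur path, -50.4 kcal/mol, and that on the substituted carbon at carbon path, -50.2 kcal/mol, are about the same. What do the two transition states show at the level of the optimised structures? There, the barrier in electronic energy above the separated molecules at B3LYP-D3(BJ)/def2-SVP in the gas phase on the substituted carbon at sulfur path, 3.7 kcal/mol, and that on the substituted carbon at carbon path, 3.2 kcal/mol, are about the same.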